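`[H]/N=C/[N+:6](N)([O-:9])[CH:1]=C`

Three atoms do all the work here: C1, N6 and O9, which make up the three-membered ring of the transition state. In the starting material `[H]/N=C/[N+:6](N)([O-:9])[CH:1]=C`, N6 carries a formal positive charge and four substituents: the imine carbon, an amino group, the negatively charged oxygen O9, and the vinyl carbon C1. In the product `[H]/N=C/[N:6](N)[O:9][CH:1]=C` the charges are gone. N6 is a neutral nitrogen with three substituents, and the vinyl group hangs on O9, so that an oxygen now stands between N6 and C1. The whole change reads `[H]/N=C/[N+:6](N)([O-:9])[CH:1]=C>>[H]/N=C/[N:6](N)[O:9][CH:1]=C`.

Reading the two drawings side by side, the bookkeeping is simple. C1-O9 forms. N6-C1 breaks. The link between N6 and O9 is there in both drawings, and so is the double bond of the vinyl group. The vinyl carbon simply moves from nitrogen to the neighbouring oxygen.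

That leaves the questions a drawing cannot answer. Where along the way does the transition state lie? How high is it? How far has each of the two bonds come at the top? Does the shift pass through a resting place, or does it go through in one go?

Two conventions before any number. On the energies, the level is B3LYP-D3(BJ)/def2-SVP in the gas phase and the energies are given in electronic energy, unless something else is named; a barrier is counted from the minimum at the reactant end of the path. On the bonds, bond orders are Wiberg bond orders in the IAO basis.

Start with the overall shape of the path: the path runs in one stage. For the position of the top, the transition state comes at 30% of the stretch of the path in which the bonds change, and judged by how far the bond changes have come, the transition state is early.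

At the top itself the thing to look at is C1, held between its old partner N6 and its new partner O9. The calculation finds that 30% into the stretch of the path in which the bonds change, the electronic energy at B3LYP-D3(BJ)/def2-SVP in the gas phase stands at 32.4 kcal/mol above the minimum at the reactant end of the path; C1-O9 is 1.70 Å long (bond order 0.48), N6-C1 is 1.54 Å long (0.72). As for the two bonds against each other, at the transition state, N6-C1 is less advanced than C1-O9.

This point carries the height of the whole step. The climb comes out as a barrier of 32.4 kcal/mol in electronic energy above the minimum at the reactant end of the path at B3LYP-D3(BJ)/def2-SVP in the gas phase. A second functional on the same geometries returns a barrier of 33.4 kcal/mol in electronic energy above the minimum at the reactant end of the path at ωB97M-V/def2-TZVP//B3LYP-D3(BJ)/def2-SVP in the gas phase.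

How far along is each bond when it reaches its midpoint? In the computed bond orders, C1-O9 is half changed at 33% of the stretch of the path in which the bonds change, and N6-C1 is half changed at 48% of that stretch.

What remains is the product end of the path. There the points of interest are the distance between C1 and N6, the contact of C1 with O9, and where the energy stands relative to the starting material. Close to the end of the stretch, 98% into the stretch of the path in which the bonds change, the electronic energy at B3LYP-D3(BJ)/def2-SVP in the gas phase stands at 11.1 kcal/mol below the minimum at the reactant end of the path; C1-O9 is 1.40 Å long (bond order 0.96), N6-C1 is 2.09 Å long (0.04).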